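The drawing of `C/[N+:3]([O-:8])=[CH:9]/c1cccc(C(F)(F)F)c1.FC[C:6]#[CH:4]>>C[N:3]1[O:8][CH:4]=[C:6](CF)[C@H:9]1c1cccc(C(F)(F)F)c1` shows what sits at each reacting atom. C9 carries a hydrogen and a benzene ring with a trifluoromethyl group in the meta position, and N3 carries a methyl group and O8. At the other partner, C6 carries a fluoromethyl group and C4 carries a hydrogen. As drawn, from left to right, this step is a 1,3-dipolar cycloaddition of a nitrone to an alkyne. Two bonds form, C9-C6 and O8-C4, while C9-N3 drops to a single bond and C4-C6 drops from a triple to a double bond. The ring of the product, as drawn, has five atoms.

How high is the barrier to this change? And how does one saddle point's barrier read once the kind of energy, the level of theory or the medium is changed? Unless the sentence names something else, read every energy as electronic energy at ωB97M-V/def2-TZVP on geometries from B3LYP-D3(BJ)/def2-SVP in the gas phase and every barrier as measured from the separated molecules.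

The calculation finds a barrier of 11.4 kcal/mol at ωB97M-V/def2-TZVP//B3LYP-D3(BJ)/def2-SVP in the gas phase, in electronic energy, above the separated molecules. The first correction is zero-point energy, which brings a barrier of 12.5 kcal/mol at ωB97M-V/def2-TZVP//B3LYP-D3(BJ)/def2-SVP in the gas phase, in electronic energy with zero-point energy, above the separated molecules. Enthalpy comes next, with a barrier of 11.9 kcal/mol at ωB97M-V/def2-TZVP//B3LYP-D3(BJ)/def2-SVP in the gas phase, in enthalpy, above the separated molecules. Free energy then stands as a barrier of 25.2 kcal/mol at ωB97M-V/def2-TZVP//B3LYP-D3(BJ)/def2-SVP in the gas phase, in free energy (harmonic, 1 atm), above the separated molecules. The treatment of low modes after Grimme gives each vibration an entropy between that of a harmonic oscillator and that of a free rotor, closer to the rotor the softer the vibration, while zero-point energy and enthalpy stay harmonic. With that treatment the calculation arrives at a barrier of 26.0 kcal/mol at ωB97M-V/def2-TZVP//B3LYP-D3(BJ)/def2-SVP in the gas phase, in free energy (low modes after Grimme, 1 atm), above the separated molecules. The remaining choice is the standard state, where the harmonic treatment has a barrier of 23.3 kcal/mol at ωB97M-V/def2-TZVP//B3LYP-D3(BJ)/def2-SVP in the gas phase, in free energy (harmonic, 1 M), above the separated molecules. The treatment after Grimme, on that same standard state, stands at a barrier of 24.1 kcal/mol at ωB97M-V/def2-TZVP//B3LYP-D3(BJ)/def2-SVP in the gas phase, in free energy (low modes after Grimme, 1 M), above the separated molecules.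

The level of theory is the next thing to vary, on unchanged geometries. One set of structures, the saddle point and the minima on both sides as optimised at B3LYP-D3(BJ)/def2-SVP, gives a barrier in electronic energy above the separated molecules in the gas phase of 6.5 kcal/mol at B3LYP-D3(BJ)/def2-SVP, 10.8 kcal/mol at M06-2X/6-311+G(d,p), 5.2 kcal/mol at PBE0-D3(BJ)/def2-SVP, 10.8 kcal/mol at PBE0-D3(BJ)/def2-TZVP and 11.4 kcal/mol at ωB97M-V/def2-TZVP. Each shift can be read against the level that produced the geometries. With B3LYP-D3(BJ)/def2-SVP as the reference, M06-2X/6-311+G(d,p)//B3LYP-D3(BJ)/def2-SVP gives a barrier, counted from the separated molecules, that is 4.3 kcal/mol higher, in electronic energy in the gas phase. With B3LYP-D3(BJ)/def2-SVP as the reference, PBE0-D3(BJ)/def2-SVP//B3LYP-D3(BJ)/def2-SVP gives a barrier, counted from the separated molecules, that is 1.3 kcal/mol lower, in electronic energy in the gas phase. With B3LYP-D3(BJ)/def2-SVP as the reference, PBE0-D3(BJ)/def2-TZVP//B3LYP-D3(BJ)/def2-SVP gives a barrier, counted from the separated molecules, that is 4.3 kcal/mol higher, in electronic energy in the gas phase.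

Two solvents remain, each in two continuum models. At B3LYP-D3(BJ)/def2-SVP, in electronic energy, a conductor-like polarizable continuum model of toluene in place of the gas phase raises the barrier, counted from the separated molecules, by 2.5 kcal/mol. At B3LYP-D3(BJ)/def2-SVP, in electronic energy, the SMD (solvation model based on density) continuum model of toluene in place of the gas phase raises the barrier, counted from the separated molecules, by 2.7 kcal/mol. At B3LYP-D3(BJ)/def2-SVP, in electronic energy, a conductor-like polarizable continuum model of acetonitrile in place of the gas phase raises the barrier, counted from the separated molecules, by 4.7 kcal/mol. At B3LYP-D3(BJ)/def2-SVP, in electronic energy, the SMD (solvation model based on density) continuum model of acetonitrile in place of the gas phase raises the barrier, counted from the separated molecules, by 4.5 kcal/mol.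

What remains is where the step leads, the ring of `CN1OC=C(CF)[C@H]1c1cccc(C(F)(F)F)c1`. The step has a reaction energy of -37.9 kcal/mol at B3LYP-D3(BJ)/def2-SVP in the gas phase, in electronic energy, between the minima at the two ends of the path. It also has a reaction energy of -42.1 kcal/mol at ωB97M-V/def2-TZVP//B3LYP-D3(BJ)/def2-SVP in the gas phase, in electronic energy, between the minima at the two ends of the path.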